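The bonds come first: `[Rh+2:5]<-1<-2<-3<-4(<-[cH]5[cH]4[cH]1[cH-]2[cH]53)([O:4]C(C(C)(C)C)=[O:6])<-[n:1]1c(-c2sc(Cl)c[cH:3]2)nc(C(C)C)nc1Nc1ccc(CC(=O)O)cc1>>[Rh+2:5]<-1<-2<-3<-4<-5([c:3]6cc(Cl)sc6-c6nc(nc(Nc7ccc(cc7)CC(=O)O)[n:1]56)C(C)C)(<-[O:4]=C([OH:6])C(C)(C)C)<-[cH-]5[cH]4[cH]1[cH]2[cH]53` In the drawing Rh5-C3 and H3-O6 form while C3-H3 breaks. What happens here is a carbon-hydrogen cleavage at rhodium in which a bound carboxylate takes the hydrogen. The ligands of Rh5 at the start include cyclopentadienyl and pivalate. The triazine nitrogen N1 also lends electrons to the metal, and the pivalate sits on Rh5 through O4 alone, with its other oxygen O6 carrying no bond to the metal. The thiophene ring bears a chlorine and is attached directly to the triazine at the carbon beside C3. The triazine also carries an isopropyl group and an amino link to a phenyl ring with a carboxylic acid arm. OrbMol v2 (a neural network potential) gave both energies and geometries. At the start C3 touches Rh5, though the drawing shows no bond.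

The forecaster had the kind of step, the drawing and a short note on the start, and no number, and it reasoned that much of the reorganization was already paid for, since the thienyl C3-H3 bond leaned into the open site beside O6 and no carboxylate arm had to detach. It judged that the unsubstituted cyclopentadienyl ring left the cationic metal more electrophilic than a permethylated ring would, that the thiophene position was fairly acidic, helped by the distant chlorine and the electron-poor triazine, and that pivalate was a reasonably strong internal base in the gas phase. It thought the triazine nitrogen a weak donor, but it took the new metallacycle to be nearly strain-free and the thiophene-triazine link nearly planar, and it settled on a modest barrier from this minimum. For the end it weighed a strong metal-aryl bond and an acid oxygen-hydrogen bond against the lost carbon-hydrogen and metal-carboxylate bonds, with neutral pivalic acid still held through O4, and it looked for modest exothermicity. It pictured the saddle as a fairly late, concerted proton shift, with the metal-carbon bond nearly formed and the carbon-hydrogen bond well stretched as H3 moved toward O6.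

The calculation now scores these thoughts, energies first. OrbMol v2 approximates ωB97M-V/def2-TZVPD; a small network taught at this level on like steps corrected the electronic energies. The complex is a singly charged cation, taken without a counterion. What does the climb cost? The measure is gas-phase electronic energy, from the starting minimum. The step requires a climb of 7.2 kcal/mol to the saddle point. The barrier is that of a single initial conformer. The barrier is counted from the form with a free carboxylate arm, not from the chelate. The forecast of 9.0 kcal/mol for the barrier ended up 1.8 kcal/mol too high. Electronic energies contain no zero-point energy, and a hydrogen moves in this step. Where does the step end? The end lies 12.4 kcal/mol below the start. On end minus start the forecaster said -6.0 kcal/mol, which is 6.4 kcal/mol too high.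

The geometry comes next. How far has C3 travelled toward the metal at the saddle point? At the top of the barrier Rh5-C3 is 2.19 Å; it is 2.47 Å in the starting form and 2.03 Å in the final form. The guess for Rh5-C3 at the saddle point, 2.14 Å, came out 0.05 Å too short. What do the other donors on the metal do meanwhile? Rh5-N1 runs from 2.09 Å through 2.09 Å at the top of the barrier to 2.10 Å. In the starting form Rh5-O4 is 2.04 Å, at the top of the barrier 2.07 Å, in the final form 2.13 Å. The angle N1-Rh5-C3 is 78° at the top of the barrier and 79° in the final form. The angle O4-Rh5-C3 measures 101° at the top of the barrier. And how does the hydrogen make its passage to O6? H3-O6 is 1.36 Å at the top of the barrier and 0.98 Å in the final form. The angle C3-H3-O6 measures 168° at the top of the barrier. In the starting form C3-H3 is 1.08 Å, at the top of the barrier 1.29 Å. The forecast of 1.36 Å for C3-H3 at the transition state ended up 0.07 Å too long.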